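`C[C@H]1[NH:7][C@H:8]1C#N`

N7-H8 and C8-H8 are the two bonds at stake in `C[C@H]1[NH:7][C@H:8]1C#N>>C[C@H]1[NH2+:7][C-:8]1C#N`. A hydrogen-nitrogen bond forms and a carbon-hydrogen bond breaks: this step and the other members of its class, steps that start from one molecule, taken from two public data sets and computed anew, share this pattern of bonds. In the steps of one class the same bonds change and the same ones share an atom; the members have at most 9 non-hydrogen atoms.

What is the starting molecule? It is a neutral aziridine, a three-membered ring made of N7, C8 and one unlabelled carbon, with single bonds all round. The unlabelled ring carbon carries a methyl group and a hydrogen, and it is drawn with a defined stereo configuration.

What sits at the two labelled ring atoms? N7 carries one hydrogen and has only its two ring bonds besides. C8 carries the cyano group and H8, which gives it four different neighbours, and it too is drawn with a defined stereo configuration.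

Where does H8 stand on each side of the arrow? On the left H8 is bonded to C8, and on the right it is bonded to N7. These two atoms are directly bonded to each other in the ring. C8-H8 breaks and N7-H8 forms within one molecule, and a single hydrogen is the only atom that changes its partner.

What is new in the product? N7 now bears two hydrogens, the former H8 among them, and a formal positive charge. C8 now bears a formal negative charge beside its cyano group, and it has lost its hydrogen and its stereo mark. The two formal charges stand on neighbouring atoms of the ring, and they balance to a neutral molecule.

One level throughout, B3LYP-D3(BJ)/def2-SVP, geometries and harmonic frequencies included; 298.15 K, an ideal gas at 1 atm; in this class one molecule passes through the saddle point; each barrier is taken from the minimum at the reactant end of the path. To the electronic barrier are added the changes in zero-point energy and thermal enthalpy and the entropy term, which is minus the temperature times the change in entropy. This step's barrier is 61.7 kcal/mol in electronic energy and 58.3 kcal/mol in free energy: a correction of -3.4 kcal/mol. 197 of this class's steps give a median correction of -3.7 kcal/mol; their middle four fifths span -4.4 kcal/mol to -3.0 kcal/mol; the step told here lies inside that range. To estimate a further step of this class, take 3.7 kcal/mol off its electronic barrier and expect to be within 0.7 kcal/mol, as for at least four in five counted steps. The rule's answer for this step is 58.0 kcal/mol, the calculated barrier 58.3 kcal/mol; they part by 0.3 kcal/mol: inside the margin.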